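I start with what is drawn. The dipole is `C=CC[N+:5](=[CH2:9])[O-:7]`. N5 carries an allyl group, C9 is a bare methylene end, and O7 holds the formal negative charge. The other molecule is `[CH:1]#[C:3]Cl`. C3 bears the chlorine and C1 bears a hydrogen. C9-C1 forms and O7-C3 forms, so a ring closes, and the outcome is `C=CC[N:5]1[CH2:9][CH:1]=[C:3](Cl)[O:7]1`. C9-N5 drops to a single bond. C1-C3 drops to a double bond.

How high is the climb? The forecaster reasoned that additions of this sort to a triple bond tend to have middling barriers. It thought that the chlorine would push this one toward the easier side. The forecaster expected a strongly negative reaction energy, since two pi bonds would be traded for two sigma bonds.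

Now I need a convention: unless something else is named, an energy here is an electronic energy at ωB97M-V/def2-TZVP on geometries from B3LYP-D3(BJ)/def2-SVP in the gas phase, and a barrier is counted from the separated molecules. For the saddle point the calculation finds a barrier in electronic energy above the separated molecules at ωB97M-V/def2-TZVP//B3LYP-D3(BJ)/def2-SVP in the gas phase that comes to 11.4 kcal/mol. On that height: the blind forecast of 15.5 kcal/mol for the barrier in electronic energy above the separated molecules at ωB97M-V/def2-TZVP//B3LYP-D3(BJ)/def2-SVP in the gas phase lies 4.1 kcal/mol over the calculated value. The other side of the step shows a -57.3 kcal/mol reaction energy in electronic energy between the separate, relaxed molecules of the two sides at ωB97M-V/def2-TZVP//B3LYP-D3(BJ)/def2-SVP in the gas phase. The blind forecast of -40.0 kcal/mol for the reaction energy in electronic energy between the separate, relaxed molecules of the two sides at ωB97M-V/def2-TZVP//B3LYP-D3(BJ)/def2-SVP in the gas phase lies 17.3 kcal/mol over the calculated value.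

Next I change the kind of energy, one rung at a time. Zero-point energy comes next: going from electronic energy to electronic energy with zero-point energy at B3LYP-D3(BJ)/def2-SVP in the gas phase moves the barrier, counted from the separated molecules, by 0.9 kcal/mol, which counts as about the same. Then enthalpy: going from electronic energy to enthalpy at B3LYP-D3(BJ)/def2-SVP in the gas phase moves the barrier, counted from the separated molecules, by 0.3 kcal/mol, which counts as about the same. Then free energy: going from electronic energy to free energy (harmonic, 1 atm) at B3LYP-D3(BJ)/def2-SVP in the gas phase raises the barrier, counted from the separated molecules, by 11.7 kcal/mol. The soft vibrations can be handled differently. After Grimme, each vibration's entropy lies between that of a harmonic oscillator and that of a free rotor, closer to the rotor the softer the vibration is, while zero-point energy and enthalpy stay harmonic. With that treatment, going from electronic energy to free energy (low modes after Grimme, 1 atm) at B3LYP-D3(BJ)/def2-SVP in the gas phase raises the barrier, counted from the separated molecules, by 12.1 kcal/mol. I switch the standard state and keep the harmonic treatment, and I get a barrier in free energy (harmonic, 1 M) above the separated molecules at ωB97M-V/def2-TZVP//B3LYP-D3(BJ)/def2-SVP in the gas phase that comes to 21.2 kcal/mol.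

Last, the starting point of the count. The two molecules can form a complex, and from there I find a barrier in electronic energy above the complex of the two partners at ωB97M-V/def2-TZVP//B3LYP-D3(BJ)/def2-SVP in the gas phase that comes to 13.9 kcal/mol.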